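Step to work through, as drawn: `COC(OC)[C:3]1=[CH:9][C:6](=O)[C:2]1(C)C>>COC(OC)[C:3]([CH:9]=[C:6]=O)=[C:2](C)C`. On the left, C3 carries a dimethoxymethyl group and is bonded to C2, which carries two methyl groups. C9 bears one hydrogen and lies between C3 and the carbonyl carbon C6. C6 holds the oxygen and is also bonded to C2. The ring of the reactant has four atoms, and its double bond runs between C3 and C9. On the right no ring is left: C2 is doubly bonded to C3, and C9 links C3 to the ketene carbon C6. The dimethoxymethyl group stays on C3, and the methyl groups stay on C2.

Bond by bond, then. C6-C2 breaks. C6-C9 rises to a double bond. C3-C2 rises to a double bond. C9-C3 drops to a single bond.

The step drawn here, read from left to right, is an electrocyclic ring opening of a cyclobutenone to a vinylketene.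

The forecaster reasoned that the breaking of C6-C2 and the shift of the pi bonds would happen together. The path should then run in a single stage through one transition state. The forecaster argued that the ketone carbon C6 would lend its pi system to the transition state, so the barrier should be lower than for plain cyclobutene. It reasoned that the two methyl groups on C2 would weaken the bond that breaks and lower the barrier further. The transition state should come roughly midway along the coordinate.

Now the calculation. Energies are given in electronic energy at B3LYP-D3(BJ)/def2-SVP in the gas phase, unless something else is named, and a barrier is counted from the minimum at the reactant end of the path. By bond order is meant the Wiberg bond order in the IAO basis.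

The bond to watch is C6-C2: at 27% of the stretch of the path in which the bonds change the electronic energy at B3LYP-D3(BJ)/def2-SVP in the gas phase is 21.9 kcal/mol above the minimum at the reactant end of the path, with C6-C2 at 1.85 Å (bond order 0.69).

Where does the transition state lie? The transition state comes at 52% of the stretch of the path in which the bonds change. On position, the blind forecast that the transition state would be central holds: judged by how far the bond changes have come, the transition state is central.

The climb to that saddle point comes out as a 27.6 kcal/mol barrier in electronic energy above the minimum at the reactant end of the path at B3LYP-D3(BJ)/def2-SVP in the gas phase. Beside it stands a 31.8 kcal/mol barrier in electronic energy above the minimum at the reactant end of the path at ωB97M-V/def2-TZVP//B3LYP-D3(BJ)/def2-SVP in the gas phase. The blind forecast of 26.0 kcal/mol for the barrier in electronic energy above the minimum at the reactant end of the path at B3LYP-D3(BJ)/def2-SVP in the gas phase lies 1.6 kcal/mol under the calculated value and counts as a hit.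

Then C6-C2 once more: at 94% of the stretch of the path in which the bonds change the electronic energy at B3LYP-D3(BJ)/def2-SVP in the gas phase is 18.2 kcal/mol above the minimum at the reactant end of the path, with C6-C2 at 2.48 Å (bond order 0.12).

The point at 94% of that stretch is not the path's end: its energy stands 20.8 kcal/mol above the minimum at the product end of the path. The calculation gives a reaction energy of -2.6 kcal/mol in electronic energy between the minima at the two ends of the path at B3LYP-D3(BJ)/def2-SVP in the gas phase. The blind forecast that the path would run in one stage holds: along the path the bonds change in one stage.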